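What the forecaster could see in this case were the structures of the two molecules, the bonds that change, the level of theory, the medium and the question asked; what it could not see was any number of the calculation. Everything it said about the step had to come from the drawing. The step, as drawn, is `FC(F)[C:2]#[N+:8][S-:3].CC(=O)O[C:9]1=[CH:1]CCC1>>CC(=O)O[C@@:9]12CCC[C@@H:1]1[S:3][N:8]=[C:2]2C(F)F`. As drawn, from left to right, this step is a 1,3-dipolar cycloaddition of a nitrile sulfide to an alkene. Partner A is `FC(F)[C:2]#[N+:8][S-:3]`, which bears C2, S3 and N8, and partner B is `CC(=O)O[C:9]1=[CH:1]CCC1`, which bears C1 and C9.

In partner A, C2 bears the difluoromethyl group and is triply bonded to N8, which carries S3 at the end of the chain. The drawing puts a formal positive charge on N8 and a formal negative charge on S3. Partner B is a five-membered carbocycle with one double bond and an acetoxy group on one of the alkene carbons. C9 bears that group, and C1 is the other end of the double bond, with one hydrogen. Two bonds form, C2-C9 and S3-C1, while C9-C1 drops to a single bond and C2-N8 drops to a double bond. The drawn product has a five-membered ring holding sulfur and nitrogen, fused to the carbocycle.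

The forecaster reasoned that the difluoromethyl group should draw electron density from C2 and make partner A the electrophilic partner. It reasoned that the acetoxy oxygen should donate into C9, with partner B as the electron-rich component. The forecaster mistook C9 for the nucleophilic end of the alkene, which in this enol ester is C1, and so argued that this push into C9 should favour C2-C9 as the more advanced bond. It reasoned that the large, soft sulfur could lag, so S3-C1 should sit further out. The forecaster thought the high-energy dipole should have a low intrinsic barrier, and it reasoned that the match between the partners should lower that barrier further. The forecaster pictured a strongly exothermic step with modest bond advancement, and it concluded that the transition state would be central.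

The calculation can now take these questions one at a time, beginning with the geometry. The path runs in one stage. One question concerns the contact between C2 and C9. The saddle point has a C2-C9 distance of 2.29 Å at the transition state. The forecast of 2.20 Å for C2-C9 is 0.09 Å shorter than the calculated value and counts as a hit. The other contact joins S3 to C1. The optimised structure has an S3-C1 distance of 2.80 Å. The forecast of 2.50 Å for S3-C1 is 0.30 Å shorter than the calculated value. For scale, the calculation has a C2-C9 distance of 1.53 Å at the product end of the path and an S3-C1 distance of 1.85 Å.

Next comes the question of how far the bonds have come. By bond order is meant the Wiberg bond order in the IAO basis, by charge the IAO charge, at B3LYP-D3(BJ)/def2-SVP. The saddle point carries a C2-C9 bond order of 0.26 at the transition state and an S3-C1 bond order of 0.24. Inside the two partners the old bonds stand at a C2-N8 bond order of 2.13 and a C9-C1 bond order of 1.55. C2-C9 has covered 27% of the way to its product bond order, and S3-C1 has covered 24% of the way to its product bond order. On average the two forming bonds stand at 26% of their change in bond order. The blind forecast that the transition state would be central does not hold: the saddle point is early.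

What remains concerns charge flow and energies. The level is ωB97M-V/def2-TZVP//B3LYP-D3(BJ)/def2-SVP in the gas phase and the energies are given in electronic energy with zero-point energy, unless something else is named; a barrier is counted from the complex of the two partners. Between the partners, partner A has taken up 0.04 e of charge at the transition state, and partner B has given up 0.04 e of charge at the transition state. The frontier orbitals come next, with the HOMO of partner B at -6.3 eV at B3LYP-D3(BJ)/def2-SVP and the LUMO of partner A at -1.5 eV at B3LYP-D3(BJ)/def2-SVP. The gap from the HOMO of partner B to the LUMO of partner A at B3LYP-D3(BJ)/def2-SVP, 4.8 eV, is smaller than the gap from the HOMO of partner A to the LUMO of partner B at B3LYP-D3(BJ)/def2-SVP, 6.4 eV.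

The shapes that the partners adopt at the saddle point have their price. The electronic distortion energy of partner A at B3LYP-D3(BJ)/def2-SVP in the gas phase, 14.2 kcal/mol, is larger than that of partner B, 8.0 kcal/mol. Against that cost stands an electronic interaction energy of -21.4 kcal/mol between the two distorted partners at the transition state at B3LYP-D3(BJ)/def2-SVP in the gas phase. The step as a whole carries a -53.9 kcal/mol reaction energy in electronic energy with zero-point energy between the minima at the two ends of the path at ωB97M-V/def2-TZVP//B3LYP-D3(BJ)/def2-SVP in the gas phase. The last question is the height of the barrier. On the geometries optimised at B3LYP-D3(BJ)/def2-SVP, the saddle point's and those of the minima on both sides, the barrier in electronic energy with zero-point energy above the complex of the two partners in the gas phase comes to 11.0 kcal/mol at B3LYP-D3(BJ)/def2-SVP, 11.0 kcal/mol at B3LYP-D3(BJ)/6-31G(d), 15.1 kcal/mol at M06-2X/def2-TZVP, 10.2 kcal/mol at PBE0-D3(BJ)/def2-SVP and 13.9 kcal/mol at ωB97M-V/def2-TZVP. The blind forecast of 12.0 kcal/mol for the barrier in electronic energy with zero-point energy above the complex of the two partners at ωB97M-V/def2-TZVP//B3LYP-D3(BJ)/def2-SVP in the gas phase lies 1.9 kcal/mol under the calculated value and counts as a hit.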